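The bonds to be made and broken in `Fc1c(F)c(F)c(N=[C:6]=[N:4]c2c(F)c(F)c(F)c(F)c2F)c(F)c1F.[O:3]=[CH:2][OH:8]>>Fc1c(F)c(F)c(/N=[C:6](/[NH:4]c2c(F)c(F)c(F)c(F)c2F)[O:3][CH:2]=[O:8])c(F)c1F` are these: N4-H8 and C6-O3 form, and O8-H8 breaks. As drawn, from left to right, this step is an addition of a carboxylic acid to a carbodiimide over a ring of six, giving the O-acylisourea. The left side holds two separate molecules. One is the carbodiimide `Fc1c(F)c(F)c(N=[C:6]=[N:4]c2c(F)c(F)c(F)c(F)c2F)c(F)c1F`, in which the central carbon C6 is doubly bonded to N4 and to a second nitrogen atom, and each of these nitrogen atoms carries a pentafluorophenyl ring. The other is formic acid, `[O:3]=[CH:2][OH:8]`, in which O3 is the carbonyl oxygen, O8 is the hydroxyl oxygen that carries H8, and C2, the carbon between them, bears a hydrogen atom. The right side holds the single molecule `[O:8]=[CH:2][O:3]/[C:6](=N\c1c(F)c(F)c(F)c(F)c1F)[NH:4]c1c(F)c(F)c(F)c(F)c1F`. The two oxygen atoms of the acid exchange roles in the drawing: O3, the carbonyl oxygen on the left, is the bridging oxygen on the right, joined to C6 and to C2, while O8 is the carbonyl oxygen of the new formyl group. O3-C2 drops to a single bond, and C2-O8 rises to a double bond. N4-C6 also drops to a single bond, and N4 on the right bears H8 beside its pentafluorophenyl ring. Every species on the two sides is drawn neutral, with formal charge on none of its atoms. Throughout this class two molecules become one; energies, geometries and harmonic frequencies alike come from B3LYP-D3(BJ)/def2-SVP, gas phase; both reaction energies are taken between the separate, relaxed molecules of the two sides, the reactant side's energy being taken off the product side's. A correction of +2.9 kcal/mol leads from this step's reaction energy of -18.4 kcal/mol in electronic energy to -15.5 kcal/mol with zero-point energy. Zero-point energy is what vibrations hold even at absolute zero, and the correction is its change from the reactant side to the product side; one molecule made from two has more vibrations than the two had together. Leaving the class aside and counting all 30,156 computed steps in which two molecules become one, none larger than 28 non-hydrogen atoms, the corrections have their median at +4.5 kcal/mol; +3.4 kcal/mol to +5.6 kcal/mol holds four in five; for a step whose class is not counted, that gives the rule by the count of molecules: electronic reaction energy plus 4.5 kcal/mol, margin 1.1 kcal/mol. That margin comes from the classes counted, most of them cycloadditions, and holds less often outside them. +2.7 kcal/mol is the median correction of 71 counted steps of this one class; four in five of them lie from +2.5 kcal/mol to +3.0 kcal/mol; the step told here stands inside that range. The class's rule gives a further step's reaction energy with zero-point energy as its electronic reaction energy plus 2.7 kcal/mol, and its margin is 0.3 kcal/mol (how far that range reaches from its median: at least four in five of the counted steps stay within that margin); the margins told here describe the correction's spread, not the reaction energy's accuracy. Here the rule by the count of molecules yields -13.9 kcal/mol and the calculation -15.5 kcal/mol: a gap of 1.6 kcal/mol, outside that rule's margin of 1.1 kcal/mol. The class's rule on this step: -18.4 kcal/mol plus 2.7 kcal/mol gives -15.7 kcal/mol, which lies 0.2 kcal/mol from the computed -15.5 kcal/mol, inside the class's margin of 0.3 kcal/mol; the nearer estimate is the class's.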